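Look at the reactant, `[H]/N=[C:7](/O/[C:8](C)=[CH:2]\O)[CH:5]=O`, and read off what sits where. C7 is the carbon of an imine group, and it carries two further things: an oxygen that ties it to C8, and the aldehyde carbon C5. C8 bears a methyl group and is double-bonded to C2, which holds a hydroxyl group. Now look at the product, `[H]/N=[C:7]1/O[C:8]1(C)[CH:2](O)[CH:5]=O`. What has changed? C7, the bridging oxygen and C8 make a three-membered ring, so C7-C8 forms. The aldehyde group sits on C2, so C5-C2 forms and C7-C5 breaks. C8-C2 drops to a single bond. You can count the reacting atoms yourself: C7, C8, C2 and C5 make a ring of four at the saddle point.

That leaves you with questions. How far apart are these carbons at the saddle point? Has the ring closure come as far as the shift of the aldehyde group?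

Take the distances. The calculation gives C7-C8 at 1.92 Å and C5-C2 at 1.77 Å and C7-C5 at 2.13 Å at the transition state. Lengths of different bonds are awkward to weigh against each other, and bond orders help here; the charges are IAO charges and the bond orders are of Wiberg's kind, in the IAO basis, at B3LYP-D3(BJ)/def2-SVP on the data set's geometries. For the aldehyde carbon and its two partners the calculation gives C5-C2 with a bond order of 0.58 at the transition state and C7-C5 with a bond order of 0.37. And the closing ring? There you find C7-C8 with a bond order of 0.24. As shares of each bond's own change: C5-C2 has made 61% of its change in bond order, and C7-C5 has made 62% of its change in bond order, while C7-C8 has made 25% of its change in bond order. On the two new bonds, then: at the transition state, C5-C2 is further along than C7-C8. What about the former double bond? The calculation shows C8-C2 with a bond order of 1.17 at the transition state.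

Which side does the saddle point look like? On average the three forming and breaking bonds stand at 49% of their change in bond order, and the saddle point is central.

Now you are ready to ask about heights, and a word on conventions is due: the level is B3LYP-D3/TZVP in the gas phase and the energies are given in electronic energy, unless something else is named; a barrier is counted from the reactant as the data set optimised it on its own. The RGD1 data set gives the energies, at B3LYP-D3/TZVP; ours, on the set's geometries, are the bond orders and charges, at B3LYP-D3(BJ)/def2-SVP; the set assigned the saddle point to this reaction with a trained classifier, and it reports no path followed from it at a DFT level. How high is the climb? The calculation gives a barrier in electronic energy at B3LYP-D3/TZVP in the gas phase (above the reactant as the data set optimised it on its own) that comes to 72.1 kcal/mol. How do the two sides compare? You get a reaction energy of 10.3 kcal/mol in electronic energy at B3LYP-D3/TZVP in the gas phase (between the molecules of the two sides, each as the data set optimised it on its own). And for the way back, the calculation gives a reverse barrier of 61.8 kcal/mol in electronic energy at B3LYP-D3/TZVP in the gas phase (above the product as the data set optimised it on its own).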